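In `Fc1ccccc1[CH2:5][OH:8].FC[CH:1]=[O:9]>>Fc1ccccc1[CH:5]=[O:8].FC[CH2:1][OH:9]`, C5 carries a fluorinated phenyl ring, the hydroxyl oxygen O8 and the hydrogen H5, and C1 carries a fluoromethyl group and a double bond to O9. The step drawn here, read from left to right, is an uncatalysed transfer of two hydrogens from an alcohol to a carbonyl group. H5-C5 and O8-H8 break, while H5-C1 and H8-O9 form. C5-O8 rises to a double bond and C1-O9 drops to a single bond. Each hydrogen changes partner: H5 passes from carbon to carbon, and H8 passes from oxygen to oxygen.

The forecaster reasoned that the new carbonyl at C5 would gain conjugation with the ring. The ring was also expected to stabilise the partial positive charge at C5. The fluoromethyl group should make C1 a better hydride acceptor. The forecaster concluded that a mildly favourable exchange should place the transition state centrally on the path. Both hydrogens were expected to pass through a single saddle with no intermediate, so the path should run in one stage. The hydride would have to move between two carbons with no Lewis acid to polarise the carbonyl, so the forecaster judged the transfer to be costly. Moving a proton between two oxygens should be cheaper than moving a hydride between two carbons. The forecaster reasoned that the proton would therefore run ahead, with O8-H8 changing before H5-C5.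

Unless the sentence names something else, read every energy as electronic energy at B3LYP-D3(BJ)/def2-SVP in the gas phase and every barrier as measured from the complex of the two partners. The bond orders are of Wiberg's kind, in the IAO basis and the charges are IAO charges. For H5 and H8, the point at 6% of the stretch of the path in which the bonds change has an electronic energy at B3LYP-D3(BJ)/def2-SVP in the gas phase of 10.5 kcal/mol above the complex of the two partners, with 1.85 Å for H5-C1 (bond order 0.06), 1.62 Å for H8-O9 (0.11), 1.12 Å for H5-C5 (0.86), 0.98 Å for O8-H8 (0.76).

Where on this stretch does the transition state lie? The transition state is reached at 50% of the stretch of the path in which the bonds change. The blind forecast that the transition state would be central holds: early or late is judged here by the bond orders: on average the four forming and breaking bonds have come 47% of their way at the transition state (early under 40%, late over 60%), which makes it central; the place on the way, in per cent of the stretch, is a second measure.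

The climb to that saddle point comes out as a 31.6 kcal/mol barrier in electronic energy above the complex of the two partners at ωB97M-V/def2-TZVP//B3LYP-D3(BJ)/def2-SVP in the gas phase. The path's own profile has a 25.4 kcal/mol barrier in electronic energy above the complex of the two partners at B3LYP-D3(BJ)/def2-SVP in the gas phase. The blind forecast of 33.0 kcal/mol for the barrier in electronic energy above the complex of the two partners at B3LYP-D3(BJ)/def2-SVP in the gas phase proved 7.6 kcal/mol too high.

Do H5-C5 and O8-H8 change one after the other? The blind forecast that O8-H8 would change before H5-C5 along the path does not hold: along the path H5-C5 and O8-H8 change together. H5-C5 is half changed at 49% of the stretch of the path in which the bonds change, and O8-H8 is half changed at 52% of that stretch. On the shape of the profile, the blind forecast that the path would run in one stage holds: the path runs in one stage.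

Turning to H5-C1 and H8-O9, the point at 75% of the stretch of the path in which the bonds change has an electronic energy at B3LYP-D3(BJ)/def2-SVP in the gas phase of 11.7 kcal/mol above the complex of the two partners, with 1.12 Å for H5-C1 (bond order 0.81), 0.99 Å for H8-O9 (0.71), 1.68 Å for H5-C5 (0.11), 1.48 Å for O8-H8 (0.16). The path goes on beyond the point at 75% of that stretch: the energy there is still 19.4 kcal/mol above the minimum at the product end of the path. The calculation gives a reaction energy that comes to -7.7 kcal/mol in electronic energy between the minima at the two ends of the path at B3LYP-D3(BJ)/def2-SVP in the gas phase.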